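`C=CC[N:6]=[N+:1]=[N-:2].CC(=O)[C:4](C)=[CH2:8]`

Two bonds have to be made, N6-C4 and N2-C8, in `C=CC[N:6]=[N+:1]=[N-:2].CC(=O)[C:4](C)=[CH2:8]>>C=CC[N:6]1[N:1]=[N:2][CH2:8][C@:4]1(C)C(C)=O`. The step drawn here, read from left to right, is a 1,3-dipolar cycloaddition of an azide to an alkene. Take nothing from that name; read the atoms instead. In the azide `C=CC[N:6]=[N+:1]=[N-:2]`, N6 carries the allyl group, N1 is the middle nitrogen, drawn with a plus sign, and N2 is the terminal nitrogen, drawn with a minus sign. In the alkene `[CH2:8]=[C:4](C)C(C)=O`, C4 bears a methyl group and the carbonyl group, while C8 is the methylene end of the double bond. Two drawn double bonds have to give way as well: N6-N1 drops to a single bond, and C4-C8 drops to a single bond. N1-N2 is drawn double on both sides, so the drawing says nothing of a change there. The new bonds join N6 to C4 and N2 to C8, so a ring closes. The product `C=CC[N:6]1[N:1]=[N:2][CH2:8][C@:4]1(C)C(C)=O` contains a ring of five atoms. In it C4 is bonded to N6, C8, the methyl carbon and the carbonyl carbon, and C8 is a methylene bonded to N2 and C4. All of this is bookkeeping from the drawing; the claims that need checking concern the path, and those claims need their terms stated. Unless the sentence names something else, read every energy as electronic energy at B3LYP-D3(BJ)/def2-SVP in the gas phase and every barrier as measured from the complex of the two partners. Charges are IAO charges and bond orders are Wiberg bond orders in the IAO basis.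

Where do N6 and C4, and N2 and C8, stand near the start of the stretch? The point at 3% of the stretch of the path in which the bonds change has an electronic energy at B3LYP-D3(BJ)/def2-SVP in the gas phase of 9.1 kcal/mol above the complex of the two partners, with 2.50 Å for N6-C4 (bond order 0.05), 2.63 Å for N2-C8 (0.06).

Where, then, does the transition state lie? 46% of the stretch of the path in which the bonds change lies before the transition state. And how high does it stand? The calculation gives a barrier that comes to 17.9 kcal/mol above the complex of the two partners, in electronic energy at B3LYP-D3(BJ)/def2-SVP in the gas phase. Beside that stands a barrier that comes to 23.2 kcal/mol above the complex of the two partners, in electronic energy at ωB97M-V/def2-TZVP//B3LYP-D3(BJ)/def2-SVP in the gas phase. By bond order, does it count as early or late? At the transition state the two forming bonds stand, on average, at 36% of their change in bond order; under 40% counts as early and over 60% as late, so it is early; the per cent of the stretch measures something else, the place on the way. The path runs in one stage. The reacting atoms form a ring of five atoms at the transition state, and it is s-trans: the oxygen of the carbonyl group on C4 lies on the side of its bond to C4 away from the double bond C4-C8.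

Now test N6-C4 and N2-C8 once more: what lengths and bond orders do they have on the far side of the transition state? The point at 77% of the stretch of the path in which the bonds change has an electronic energy at B3LYP-D3(BJ)/def2-SVP in the gas phase of 5.8 kcal/mol above the complex of the two partners, with 1.88 Å for N6-C4 (bond order 0.62), 1.66 Å for N2-C8 (0.84). At 77% of that stretch the path is not yet at its end: the energy there lies 24.5 kcal/mol above the minimum at the product end of the path. For the step as drawn there is a reaction energy that comes to -18.7 kcal/mol between the minima at the two ends of the path, in electronic energy at B3LYP-D3(BJ)/def2-SVP in the gas phase.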